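`C[C:8]1(C)[CH:4]=[CH:3][CH:2]=[C:9](c2cccc(F)c2)[S:6]1`

Which bond has to be broken here, and which bonds have to be made? Start with S6-C8, the bond that breaks in this reaction: `C[C:8]1(C)[CH:4]=[CH:3][CH:2]=[C:9](c2cccc(F)c2)[S:6]1>>C[C:8](C)=[CH:4]/[CH:3]=[CH:2]\[C:9](c1cccc(F)c1)=[S:6]`. The step drawn here, read from left to right, is a six-electron ring opening of a 2H-thiopyran, in which the bond from sulfur to the saturated ring carbon breaks, to an open-chain thiocarbonyl compound with a cis middle double bond.

What do you have on the left? A six-membered ring with one sulfur and five carbons. Go round it once from sulfur: S6 is bonded to C8, C8 to C4, C4 to C3, C3 to C2, C2 to C9, and C9 back to S6. Double bonds are drawn at C4-C3 and C2-C9. And what hangs on that ring? C8 carries two methyl groups, C9 carries a phenyl ring with a fluorine meta to the point of attachment, and C4, C3 and C2 each carry one hydrogen.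

What do you have on the right? An open chain of five carbons, with C8 at one end and C9 at the other, and S6 as a terminal atom on C9. Does any pair of atoms gain a bond that it lacked on the left? No, every bond on the right joins atoms that were already neighbours. Which bonds change as drawn, then? S6-C9 rises to a double bond, C8-C4 rises to a double bond, and C3-C2 rises to a double bond. C4-C3 drops to a single bond, and C2-C9 drops to a single bond. Look at the two atoms that parted: S6 has the single neighbour C9, and C8 has three carbon neighbours, namely its two methyl groups and C4.

The two levels differ in how the energy is computed, not in the structures: the geometries are those of B3LYP-D3(BJ)/def2-SVP; the comparison is of electronic energies in the gas phase; reaction energies are differences between the reactant and the product, each at its lowest located minimum. At M06-2X/def2-TZVP this step's reaction energy is 18.8 kcal/mol; at ωB97M-V/def2-TZVP it is 20.3 kcal/mol: a shift of +1.5 kcal/mol. Over 290 counted steps of this class, the median shift is +1.4 kcal/mol, with eight of ten between +0.8 kcal/mol and +1.7 kcal/mol; among those counted, this step lies inside that span. On a further step of the class, the reaction energy at ωB97M-V/def2-TZVP is estimated as the one at M06-2X/def2-TZVP plus 1.4 kcal/mol, give or take 0.6 kcal/mol, as far as that span reaches from the median; that margin is on the change of level alone. Applied to this step, the rule turns 18.8 kcal/mol into 20.2 kcal/mol (plus 1.4 kcal/mol); the calculation at ωB97M-V/def2-TZVP has 20.3 kcal/mol, 0.1 kcal/mol away, inside the margin.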